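How high is the barrier for this step, `Cc1cc(OC(C)C)c[n:6][c:3]1[N:4]=[N+:2]=[N-:1]>>Cc1cc(OC(C)C)c[n:6]2[c:3]1[n:4][n:2][n:1]2`, and how much does that number depend on the level of theory?

Let us begin with the bonds. N6-N1 forms, and no bond is drawn as breaking. Look at the reactant to see what this asks of it. The azide chain N4, N2, N1 hangs on C3, and C3 is the direct neighbour of the ring nitrogen N6. The terminal atom N1 bonds to N6, so a new ring closes through N6, C3, N4, N2 and N1. In the same step C3-N4 gains double-bond character. The methyl group and the isopropoxy group stay as drawn.

As drawn, from left to right, this step is an azide-tetrazole ring closure.

You asked for a number, and a barrier is always a barrier at some level. The saddle point and the minima on both sides were optimised at B3LYP-D3(BJ)/def2-SVP in gas phase. Every other level below is a single point on those structures: the atoms stay where they are, and only the energy is worked out anew.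

So three questions lie open. How high is the saddle point above the reactant? What energy separates reactant and product? And how much do these values differ from one level to another?

To start with the convention, what follows is electronic energy at B3LYP-D3(BJ)/def2-SVP in the gas phase, with each barrier counted from the reactant at its lowest located minimum, wherever nothing else is named. For the geometry's own level, the step faces a barrier that comes to 20.1 kcal/mol in electronic energy above the reactant at its lowest located minimum at B3LYP-D3(BJ)/def2-SVP in the gas phase. Between its two ends the calculation has a reaction energy that comes to -0.2 kcal/mol in electronic energy between the reactant and the product, each at its lowest located minimum at B3LYP-D3(BJ)/def2-SVP in the gas phase.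

Two of the single points share the geometry's functional and carry another basis set. The first of them yields a barrier that comes to 17.4 kcal/mol in electronic energy above the reactant at its lowest located minimum at B3LYP-D3(BJ)/6-31G(d)//B3LYP-D3(BJ)/def2-SVP in the gas phase. For the two ends of the step, this single point yields a reaction energy that comes to -3.5 kcal/mol in electronic energy between the reactant and the product, each at its lowest located minimum at B3LYP-D3(BJ)/6-31G(d)//B3LYP-D3(BJ)/def2-SVP in the gas phase. Set against B3LYP-D3(BJ)/def2-SVP, B3LYP-D3(BJ)/6-31G(d)//B3LYP-D3(BJ)/def2-SVP lowers the barrier, counted from the reactant at its lowest located minimum, by 2.7 kcal/mol; both barriers are in electronic energy in the gas phase.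

Now take the second basis set. Here the saddle point stands at a barrier that comes to 20.0 kcal/mol in electronic energy above the reactant at its lowest located minimum at B3LYP-D3(BJ)/def2-TZVP//B3LYP-D3(BJ)/def2-SVP in the gas phase. Reactant and product are then separated by a reaction energy that comes to -0.4 kcal/mol in electronic energy between the reactant and the product, each at its lowest located minimum at B3LYP-D3(BJ)/def2-TZVP//B3LYP-D3(BJ)/def2-SVP in the gas phase. Set against B3LYP-D3(BJ)/def2-SVP, B3LYP-D3(BJ)/def2-TZVP//B3LYP-D3(BJ)/def2-SVP moves the barrier, counted from the reactant at its lowest located minimum, by 0.1 kcal/mol: the two values count as about the same; both barriers are in electronic energy in the gas phase.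

The remaining single point swaps the functional as well, and it keeps the basis set we have just used. It returns a barrier that comes to 23.1 kcal/mol in electronic energy above the reactant at its lowest located minimum at M06-2X/def2-TZVP//B3LYP-D3(BJ)/def2-SVP in the gas phase. Across the step it returns a reaction energy that comes to -3.9 kcal/mol in electronic energy between the reactant and the product, each at its lowest located minimum at M06-2X/def2-TZVP//B3LYP-D3(BJ)/def2-SVP in the gas phase. Set against B3LYP-D3(BJ)/def2-SVP, M06-2X/def2-TZVP//B3LYP-D3(BJ)/def2-SVP raises the barrier, counted from the reactant at its lowest located minimum, by 3.0 kcal/mol; both barriers are in electronic energy in the gas phase.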